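Which groups sit on the reacting atoms of `C[C:1]#[N+:2][C-:4](c1cccc(Cl)c1)[CH:7]=[CH2:9]>>C[C:1]1=[N:2][C:4](c2cccc(Cl)c2)=[CH:7][CH2:9]1`? C4 carries the formal negative charge and bears a chlorophenyl group, with the chlorine in the meta position. C4 is also bonded to N2, which carries the formal positive charge, and to C7 of a vinyl group whose methylene end is C9. C1, joined to N2 by a triple bond, bears a methyl group.

As drawn, from left to right, this step is a 1,5-electrocyclisation of a C-vinyl nitrile ylide.

Which bond is new? The atoms C1, N2, C4, C7 and C9 form an open chain with C1 and C9 as its two ends. C1-C9 forms and closes that chain.

What becomes of the bonds along the chain? C1-N2 drops to a double bond, C4-C7 rises to a double bond, and C7-C9 drops to a single bond.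

What does the product hold? `C[C:1]1=[N:2][C:4](c2cccc(Cl)c2)=[CH:7][CH2:9]1` is a neutral ring of five atoms, with no formal charge on N2 or C4. C1 now bears its methyl group beside the bond to C9, and C9 is a ring methylene.

In this class one molecule passes through the saddle point; its barriers here are measured from the reactant at its lowest located minimum, at B3LYP-D3(BJ)/def2-SVP, gas phase, on that level's own geometries and harmonic frequencies.

At absolute zero the vibrations still hold energy, the zero-point energy; its change up to the saddle point corrects the electronic barrier.

With zero-point energy the barrier of this step reads 11.1 kcal/mol, in electronic energy 11.5 kcal/mol: they differ by the correction, -0.4 kcal/mol.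

73 steps counted for the class: a median correction of -0.5 kcal/mol, four in five between -0.6 kcal/mol and -0.3 kcal/mol; this step's correction lies inside that range.

A margin of 0.2 kcal/mol around the electronic barrier less 0.5 kcal/mol took in at least four in five of these steps: keep it for a further step.

11.5 kcal/mol less 0.5 kcal/mol leaves 11.0 kcal/mol; computed: 11.1 kcal/mol; the gap, 0.1 kcal/mol, lies inside the margin.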